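Take the groups on the reacting atoms in `CS(=O)(=O)[N:6]=[N+:2]=[N-:4].CN(C)[C:1]#[C:5]C>>CN(C)[c:1]1[n:4][n:2][n:6](S(C)(=O)=O)[c:5]1C`. On the azide, N6 carries the sulfonyl group with its methyl, N2 sits in the middle of the chain and N4 is the bare end. On the alkyne, C1 carries the dimethylamino group and C5 carries a methyl group. The two molecules are joined by N6-C5 and N4-C1, which both form in this step. The product is a five-membered ring.

As drawn, from left to right, this step is a 1,3-dipolar cycloaddition of an azide to an alkyne.

The forecaster reasoned that the dimethylamino group would push electron density into the alkyne and that the sulfonyl group would make the azide electron-poor. The forecaster reasoned that C5 would attack N6 as the nucleophile, while N4 would close onto C1. The forecaster mistakenly judged this pairing to be electronically matched, though the azide's electrophilic end is N4 rather than N6, and so expected a barrier well below that of a plain alkyne with a simple alkyl azide. The forecaster reasoned that swapping the triple bond and the azide linkage for a ring with two new sigma bonds should release a great deal of energy. The forecaster expected the stabilisation of the new ring to add to that release.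

Now for the height of the climb. Here the level is ωB97M-V/def2-TZVP//B3LYP-D3(BJ)/def2-SVP in the gas phase, energies are told in electronic energy and a barrier is measured from the complex of the two partners, save where something else is named. The calculation finds a 28.1 kcal/mol barrier at ωB97M-V/def2-TZVP//B3LYP-D3(BJ)/def2-SVP in the gas phase, in electronic energy, above the complex of the two partners. The blind forecast of 12.0 kcal/mol for the barrier in electronic energy above the complex of the two partners at ωB97M-V/def2-TZVP//B3LYP-D3(BJ)/def2-SVP in the gas phase was 16.1 kcal/mol too low.

With zero-point energy counted in, the same saddle point shows a 28.0 kcal/mol barrier at ωB97M-V/def2-TZVP//B3LYP-D3(BJ)/def2-SVP in the gas phase, in electronic energy with zero-point energy, above the complex of the two partners. Enthalpy brings a 27.0 kcal/mol barrier at ωB97M-V/def2-TZVP//B3LYP-D3(BJ)/def2-SVP in the gas phase, in enthalpy, above the complex of the two partners. Free energy with every vibration treated as harmonic brings a 29.7 kcal/mol barrier at ωB97M-V/def2-TZVP//B3LYP-D3(BJ)/def2-SVP in the gas phase, in free energy (harmonic, 1 atm), above the complex of the two partners. The treatment of low modes after Grimme gives each vibration an entropy between that of a harmonic oscillator and that of a free rotor, closer to the rotor the softer the vibration, while zero-point energy and enthalpy stay harmonic. That treatment yields a 29.1 kcal/mol barrier at ωB97M-V/def2-TZVP//B3LYP-D3(BJ)/def2-SVP in the gas phase, in free energy (low modes after Grimme, 1 atm), above the complex of the two partners. Switching the standard state, the harmonic route gives a 29.7 kcal/mol barrier at ωB97M-V/def2-TZVP//B3LYP-D3(BJ)/def2-SVP in the gas phase, in free energy (harmonic, 1 M), above the complex of the two partners. The low-mode route gives a 29.1 kcal/mol barrier at ωB97M-V/def2-TZVP//B3LYP-D3(BJ)/def2-SVP in the gas phase, in free energy (low modes after Grimme, 1 M), above the complex of the two partners.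

Next comes the choice of method. One set of structures, the saddle point and the minima on both sides as optimised at B3LYP-D3(BJ)/def2-SVP, gives a barrier in electronic energy above the complex of the two partners in the gas phase of 24.9 kcal/mol at B3LYP-D3(BJ)/def2-SVP, 24.7 kcal/mol at B3LYP-D3(BJ)/def2-TZVP, 24.8 kcal/mol at PBE0-D3(BJ)/def2-SVP, 29.1 kcal/mol at ωB97X-D/def2-TZVP and 28.1 kcal/mol at ωB97M-V/def2-TZVP. In electronic energy in the gas phase, the change from B3LYP-D3(BJ)/def2-SVP to B3LYP-D3(BJ)/def2-TZVP//B3LYP-D3(BJ)/def2-SVP moves the barrier, counted from the complex of the two partners, by 0.2 kcal/mol: the two values count as about the same. Likewise, in electronic energy in the gas phase, the change from B3LYP-D3(BJ)/def2-SVP to PBE0-D3(BJ)/def2-SVP//B3LYP-D3(BJ)/def2-SVP moves the barrier, counted from the complex of the two partners, by 0.1 kcal/mol: the two values count as about the same. From that same starting value, in electronic energy in the gas phase, the change from B3LYP-D3(BJ)/def2-SVP to ωB97X-D/def2-TZVP//B3LYP-D3(BJ)/def2-SVP raises the barrier, counted from the complex of the two partners, by 4.2 kcal/mol.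

The step ends in the ring `Cc1c(N(C)C)nnn1S(C)(=O)=O`. The path has a -59.3 kcal/mol reaction energy at B3LYP-D3(BJ)/def2-SVP in the gas phase, in electronic energy, between the minima at the two ends of the path. It also has a -62.1 kcal/mol reaction energy at ωB97M-V/def2-TZVP//B3LYP-D3(BJ)/def2-SVP in the gas phase, in electronic energy, between the minima at the two ends of the path. The blind forecast of -70.0 kcal/mol for the reaction energy in electronic energy between the minima at the two ends of the path at ωB97M-V/def2-TZVP//B3LYP-D3(BJ)/def2-SVP in the gas phase was 7.9 kcal/mol too low.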